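The bonds at stake in `Clc1ccccc1[C:1]1=[C:6](Cl)[C@H:7]2CC[C@@H:5]1[C:9]2=[O:2]>>[O+:2]#[C-:9].Clc1ccccc1[C:1]1=[CH:5]CC[CH:7]=[C:6]1Cl` are C7-C9 and C5-C9: both break, and no bond forms between atoms that were apart. The reactant is a ketone with a carbocycle of six members. Its carbonyl carbon C9, double-bonded to O2, is joined to C5 and to C7, and it links these two ring atoms across the ring. C5 and C7 each carry one hydrogen, and on the side away from C9 they are connected through two methylene groups. Next to C5 stands C1, and next to C7 stands C6; these two carbons share the double bond of the reactant. C1 bears a phenyl ring with a chlorine atom on the carbon adjacent to the point of attachment, and C6 bears a chlorine atom directly. When the two bonds to C9 are cut, C9 departs with O2 as carbon monoxide, a separate molecule drawn with a triple bond, a positive formal charge on O2 and a negative one on C9. In the ring left behind, C7-C6 rises to a double bond, C1-C5 rises to a double bond, and C6-C1 drops to a single bond. C5 and C7 are now alkene carbons, each still bearing its hydrogen.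

33 reactions that we have computed ourselves make up a card (a summary in numbers, counted over reactions of one class) of this reaction's class: each is, as drawn, a cheletropic loss of carbon monoxide from a cyclic ketone to a diene; these reactions all start from a 7-norbornenone with groups on both carbons of the double bond; their size: 15 to 19 non-hydrogen atoms in all. At ωB97M-V/def2-TZVP//B3LYP-D3(BJ)/def2-SVP in the gas phase, all energies are electronic; a barrier counts from the minimum at the reactant end of the path. Half of the card's barriers lie under 38.1 kcal/mol, half over it; the middle eight tenths reach from 35.6 kcal/mol to 39.3 kcal/mol. For a member left out, the estimate by the others' median lies 1.2 kcal/mol from its calculated barrier on the mean; it comes within two kcal/mol for 82% of the members. For this reaction the estimate, the median of the other members, is 38.1 kcal/mol. The barrier that the calculation finds for this reaction is 38.0 kcal/mol. Among the card's barriers this one lies inside the span that holds eight of ten. The estimate stands 0.1 kcal/mol too high, which is smaller than the 1.2 kcal/mol that the card errs by on the mean. Of the two breaking bonds the card counts, in each reaction, the shorter and the longer; at the saddle point, the shorter breaking bond (C5-C9 here): between 1.96 Å and 2.10 Å in eight of ten of the card's reactions, 2.05 Å by the card's estimate, 2.06 Å in the calculation; the longer breaking bond (C7-C9 here): between 2.11 Å and 2.27 Å in eight of ten of the card's reactions, 2.16 Å by the card's estimate, 2.13 Å in the calculation.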